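`[Pd:2](<-[P:6](C(C)(C)C)(C(C)(C)C)C(C)(C)C)([Br:3])[C@H:5](C(OC)=O)[CH2:1]c1nc2c(cc1CNc1ccc(F)cc1)cccc2C`

Beside the metal sits C5, a carbon carrying a methyl ester and its own hydrogen, and the next carbon along the chain is C1, which holds H1 and a quinoline ring. That ring bears a methyl group on its benzo half and, next to the attachment point, a side arm: a methylene, then an amine nitrogen, then a fluorophenyl ring. Here is the step, start and end together: `[Pd:2](<-[P:6](C(C)(C)C)(C(C)(C)C)C(C)(C)C)([Br:3])[C@H:5](C(OC)=O)[CH2:1]c1nc2c(cc1CNc1ccc(F)cc1)cccc2C>>[PdH:2]<-1(<-[P:6](C(C)(C)C)(C(C)(C)C)C(C)(C)C)([Br:3])<-[CH:1](=[CH:5]1C(=O)OC)c1c(CNc2ccc(cc2)F)cc2c(c(ccc2)C)n1`

What happens here is a beta-hydride elimination at palladium. Time to take stock of what sits where and what moves. In the starting complex Pd2 holds tri-tert-butylphosphine and bromide. In the drawing Pd2-H1 forms while C1-H1 breaks; C1 joins Pd2 as part of the bound alkene. The ester and the quinoline ring ride along at the edges of the drawing, with no bond to the metal in either frame. All the values below come from one place. A neural network potential named OrbMol v2 provided the structures and energies.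

The drawing leaves some things open. Does anything hold H1 before it moves, or does it simply wait on C1? At the start H1 and C1 are held by Pd2 in an agostic contact, which the drawing leaves out. How do the ligands sit around the metal, and does that arrangement change along the way? At the start C5 stands across Pd2 from P6, at the end the former H1 from Br3; forms with the ligands rearranged were not examined. And once the alkene is bound, how do the ester and the quinoline ring lie relative to each other? At the end the two groups on the bound alkene stand on opposite sides of the double bond.

Now the distances, starting with the hydrogen on the move. In the first minimum C1-H1 is 1.20 Å, at the saddle point 1.66 Å; Pd2-H1 is 1.54 Å at the saddle and 1.51 Å in the second minimum. The carbons come next. Pd2-C1 passes from 2.28 Å in the first minimum to 2.23 Å at the transition state. Pd2-C5 is 2.04 Å in the first minimum, 2.16 Å at the transition state and 2.31 Å in the second minimum. Then the backbone of the chain. C5-C1 passes from 1.48 Å in the first minimum to 1.40 Å at the transition state and to 1.36 Å in the second minimum. The spectators on the metal take part as well. Pd2-P6 passes from 2.39 Å in the first minimum to 2.33 Å at the saddle point and to 2.28 Å in the second minimum. At the transition state Pd2-Br3 is 2.51 Å; it is 2.46 Å in the first minimum and 2.55 Å in the second minimum.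

On to the energies, which carry a correction. OrbMol v2 approximates ωB97M-V/def2-TZVPD; a small network trained at that level on similar steps corrected the electronic energies. The reference point needs stating. Values are gas-phase electronic energy, counted from the first minimum. Going over the top costs an activation barrier of 3.3 kcal/mol. The barrier comes from a single initial conformer. The second minimum sits 1.3 kcal/mol above the first. Some cautions for reading these values follow. In one direction, forward or back, the barrier is near the error of the method. Electronic energies include no zero-point energy, while a hydrogen moves in this step. The frame of these notes ends at the drawing above. Just this step of the cycle was calculated.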